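The groups on the reacting atoms can be read straight off the drawing: `Cl[C:6](COC/[CH:2]=[CH:4]/[CH:9]=[CH2:3])=[CH2:5]>>Cl[C@@:6]12COC[C@@H:2]1[CH:4]=[CH:9][CH2:3][CH2:5]2`. As drawn, from left to right, this step is an intramolecular Diels-Alder reaction.

C6 carries a chlorine atom, a double bond to C5 and a methylene group attached to the ether oxygen. C5 is a methylene end with two hydrogens and nothing else on it. From the oxygen, a second methylene group leads to C2, and the chain from C6 to C2 therefore runs through three atoms: carbon, oxygen, carbon. C2 bears this chain and one hydrogen, and its double bond to C4 is drawn trans. C4 and C9 each bear one hydrogen and are joined by a single bond. C9 is double-bonded to C3, a second methylene end. C2, C4, C9 and C3 make up the four-carbon diene, with the chain at one terminus and an unsubstituted methylene at the other. C5 and C6 make up the two-carbon partner, with the chlorine and the chain both on C6.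

Two bonds form, both in this one step. C3-C5 forms between the two methylene ends. C2-C6 forms between the chain-bearing diene terminus and the chlorine-bearing carbon. C5-C6 drops to a single bond, C4-C2 drops to a single bond and C3-C9 drops to a single bond, while C9-C4 rises to a double bond.

The product has a new six-membered carbocycle through C2, C4, C9, C3, C5 and C6, and the chain with its oxygen closes a new five-membered ring on C2 and C6. C6 now bears the chlorine and three carbons, C2 bears one hydrogen and three carbons, and both are drawn with a defined configuration.

Counted from the reactant at its lowest located minimum; in this class one molecule passes through the saddle point; all at B3LYP-D3(BJ)/def2-SVP, geometries and harmonic frequencies too, as an ideal gas at 298.15 K and 1 atm. Added here are the changes in zero-point energy and thermal enthalpy and the entropy term, which is minus the temperature times the change in entropy. In electronic energy 20.2 kcal/mol, in free energy 24.0 kcal/mol: this reaction's correction comes to +3.8 kcal/mol. One molecule keeps its translation and nearly all its rotation: the entropy term alone comes to +4.4 kcal/mol. 338 reactions counted for the class: a median correction of +4.1 kcal/mol, four in five between +2.8 kcal/mol and +5.1 kcal/mol; here it lies inside that range. A margin of 1.3 kcal/mol around the electronic barrier plus 4.1 kcal/mol took in at least four in five of these reactions: keep it for a further reaction. Here: 24.3 kcal/mol by the sum, 24.0 kcal/mol by the calculation: 0.3 kcal/mol apart, inside the margin.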